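In `CCc1cccc([C:3]#[N+:8][S-:5])c1.Br[C:1]#[CH:6]>>CCc1cccc(-[c:3]2[n:8][s:5][cH:6][c:1]2Br)c1`, the reacting carbon C3 of the dipole carries a phenyl ring, and that ring has an ethyl group meta to C3. This molecule is a nitrile sulfide: C3 is triple-bonded to N8, which bears the formal positive charge and is bonded to S5, a terminal sulfur with the formal negative charge. Its partner is bromoacetylene, a two-carbon alkyne in which C1 carries the bromine and C6 carries the hydrogen, the two carbons being joined by a triple bond. The dipole adds across the alkyne through its two ends, C3 and S5. C3-C1 forms between the aryl-bearing carbon of the dipole and the bromine-bearing carbon of the alkyne, and S5-C6 forms between the sulfur and the hydrogen-bearing carbon. C3-N8 and C1-C6 stop being triple bonds and end as ring bonds. The product holds a new five-membered ring of three carbons, one nitrogen and one sulfur, and carries no formal charges. In that ring the bromine on C1 stands next to the aryl-bearing C3, and the hydrogen on C6 stands next to S5.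

Of this reaction's class 37 reactions are computed by us and summarised on a card (the numbers of one class's reactions, counted together); each is, as drawn, a 1,3-dipolar cycloaddition of a nitrile sulfide to an alkyne; they all pair a nitrile sulfide with a terminal alkyne; for each the path counted is the one that bonds the substituted carbon of the alkyne to the carbon end of the dipole. A barrier counts from the separated molecules; all energies are electronic, at ωB97M-V/def2-TZVP//B3LYP-D3(BJ)/def2-SVP in the gas phase. With 11.8 kcal/mol as their median, eight of ten of the card's barriers fall between 10.7 kcal/mol and 12.5 kcal/mol. The card checks itself: one member is left out and estimated by the median of the rest, and so each in turn; the mean miss is 0.6 kcal/mol, and for 100% of the members the estimate comes within two kcal/mol. Left out in its turn, this reaction is given 11.8 kcal/mol. Computed, this reaction's barrier comes to 11.0 kcal/mol. This barrier lies inside the span in which eight of ten of the card's barriers lie. The estimate came out 0.8 kcal/mol too high, a miss larger than the card's mean error of 0.6 kcal/mol. At the saddle point, C3-C1 measures 2.38 Å to 2.40 Å in eight of ten of the card's reactions, 2.38 Å by the card's estimate and 2.40 Å in the calculation; S5-C6 measures 2.66 Å to 2.68 Å in eight of ten of the card's reactions, 2.67 Å by the card's estimate and 2.66 Å in the calculation.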